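Student: How far along its path does the saddle point of this step lie, and does it go with the other steps of its class?

Tutor: Let us begin with the groups on the reacting atoms, as the drawn reaction has them: `[Cl:1][C:3][Cl:6].COc1ccccc1C(C)(C)[C:2]#[CH:7]>>COc1ccccc1C(C)(C)[C:2]1=[CH:7][C@:3]1([Cl:1])[Cl:6]`. On the left stands a lone carbon, C3, which carries two chlorine atoms, Cl1 and Cl6, and no other substituent. Beside it stands a terminal alkyne, whose triple bond joins C2 and C7. C7 is the end of the chain and bears one hydrogen. C2 bears a carbon that has no hydrogen of its own. That neighbouring carbon holds two methyl groups and a benzene ring. On this ring, the position next to the point of attachment carries a methoxy group.

The step drawn here, read from left to right, is an addition of a singlet carbene to an alkyne (a cyclopropene forms).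

Now follow the atoms from left to right. C3 has to end up bonded to both alkyne carbons, so two bonds form: C3-C7 and C3-C2. No bond breaks as drawn. The triple bond between C7 and C2 is a double bond in the product, and the two atoms stay joined. The product holds a three-membered ring, and that double bond lies within it. The corners of this ring are C2, C7 and C3.

Everything else stays where it was. Cl1 and Cl6 remain on C3, which now has four bonds as drawn: two to chlorine and two to the ring carbons. The hydrogen remains on C7. The carbon with the two methyl groups remains on C2, and the benzene ring with its methoxy group stays attached to that carbon. The two new bonds therefore end on different atoms: C3-C7 reaches the carbon with the hydrogen, and C3-C2 reaches the carbon with the substituent.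

A drawing of the two ends leaves some questions open, and these are the ones you asked. How far have C3-C7 and C3-C2 come at the saddle point, and where does that place this step among the steps of its class?

A bond's progress is the share made of its change in Wiberg bond order from end to end of the path; the energies, electronic, in the gas phase, at B3LYP-D3(BJ)/def2-SVP, count from the complex of the two partners. 2.4 kcal/mol is the barrier, -70.9 kcal/mol the reaction energy. At the saddle point C3-C7 measures 2.60 Å (bond order 0.24) and C3-C2 measures 2.21 Å (bond order 0.25). There the two forming bonds have come 22% of their way on the mean; in its class, 45 steps computed alike, the median is 26% and eight of ten lie between 18% and 31%: this step lies inside that span. Of these steps the half with a reaction energy of -66.8 kcal/mol or under has its saddle points at a median of 26%, the other half at 24%: 2 points apart, the more downhill half the further along, but step by step the tie runs the other way (a correlation of +0.56 between reaction energy and progress): in this class the two halves do not part clearly; this step is of the more downhill half. The 87 classes computed alike, cut in three by their median reaction energies: in the most downhill third (-107.9 kcal/mol to -31.5 kcal/mol) the classes' saddle points lie at a median of 27%, in the middle third at 39%, in the third at the uphill end (-9.5 kcal/mol to +39.7 kcal/mol) at 51%; this step's class, at -66.8 kcal/mol, is of the first third; for related steps textbooks know this direction, the more downhill the earlier the saddle point, as the Hammond postulate; inside this step's own class, as said, the halves do not show it. On a next step of this step's class allow for 8 points to either side of the class's median: eight of ten or more of its steps lie within that.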